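At the reactant end two molecules lie side by side with every bond still as drawn. One is `C=CC[N+:9](=[CH2:8])[O-:1]`, in which N9 carries a positive formal charge, a double bond to the methylene carbon C8, a single bond to the negatively charged O1, and an allyl group that takes no part. The other is `C1[CH:3]=[CH:7]1`, a ring of three carbons whose double bond joins C3 and C7.

The product is `C=CC[N:9]1[CH2:8][C@@H:3]2C[C@@H:7]2[O:1]1`. Reading it against the starting structures shows what has to happen. C8-C3 forms and O1-C7 forms. C8-N9 drops to a single bond, and C3-C7 drops to a single bond as well. The three-carbon ring stays closed and ends up fused to a new ring made of O1, N9, C8, C3 and C7. At the transition state the reacting atoms form a ring of five atoms, and its shape is exo.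

Several things are open. Where do the atoms of the two new bonds stand at the start of the stretch in which the bonds change? Where on that stretch does the transition state lie, and how high is it? Do the bond changes come in one stage or in several? And where do the new bonds stand at the product end?

Two conventions are needed before any value can be read. For energies: unless something else is named, an energy here is an electronic energy at B3LYP-D3(BJ)/def2-SVP in the gas phase, and a barrier is counted from the complex of the two partners. For bonding: by bond order is meant the Wiberg bond order in the IAO basis, by charge the IAO charge.

The place to look now is the pair of gaps that have to close, from C8 to C3 and from O1 to C7. In the calculation, at 1% of the stretch of the path in which the bonds change the electronic energy at B3LYP-D3(BJ)/def2-SVP in the gas phase is 1.5 kcal/mol above the complex of the two partners, with C8-C3 at 2.74 Å (bond order 0.07), O1-C7 at 2.53 Å (0.07).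

Next comes the position of the saddle point. On the computed path the transition state comes at 33% of the stretch of the path in which the bonds change. As to its character, judged by how far the bond changes have come, the transition state is early.

How do the two new bonds compare at that point? According to the bond orders, at the transition state, C8-C3 and O1-C7 are about equally far along.

What does the whole course of the bond changes look like? The answer is that along the path the bonds change in one stage.

Now the height of the climb. The optimised structures yield a barrier of 5.0 kcal/mol in electronic energy above the complex of the two partners at B3LYP-D3(BJ)/def2-SVP in the gas phase. A second energy evaluation on the same geometries gives a barrier of 7.8 kcal/mol in electronic energy above the complex of the two partners at ωB97M-V/def2-TZVP//B3LYP-D3(BJ)/def2-SVP in the gas phase.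

What remains is the product end, where the same two contacts are the thing to inspect, along with the energy of the closed ring. There, at 98% of the stretch of the path in which the bonds change the electronic energy at B3LYP-D3(BJ)/def2-SVP in the gas phase is 42.0 kcal/mol below the complex of the two partners, with C8-C3 at 1.58 Å (bond order 0.95), O1-C7 at 1.58 Å (0.88).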